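Which bonds does this step make and lose, and how does it stand within its class? In `N#C[C:3](=[CH2:1])[CH-:5][N+:6]#[C:9]C(F)F>>N#C[C:3]1=[CH:5][N:6]=[C:9](C(F)F)[CH2:1]1`, a cyano group sits on C3, next to the methylene end C1, and a difluoromethyl group sits on C9. As drawn, from left to right, this step is a 1,5-electrocyclisation of a C-vinyl nitrile ylide. C1 carries two hydrogens and C5 one, while C3 and C9 carry none. C3 has three neighbours in the reactant, C1, C5 and the cyano carbon, and C9 has two, N6 and the carbon of the difluoromethyl group. The reactant is an open chain with two formal charges, the negative one on C5 and the positive one on N6. Along that chain, C1 is doubly bonded to C3, C3 singly to C5, C5 singly to N6, and N6 triply to C9. The product is a neutral five-membered ring with one nitrogen atom. C9-C1 forms and is the one new bond; no bond breaks. C3-C1 drops to a single bond, C5-C3 rises to a double bond, and C9-N6 drops to a double bond. N6 bears no substituent, and C1 stands as a methylene group between C3 and C9.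

Both levels are run on one set of geometries, from B3LYP-D3(BJ)/def2-SVP; the energies are electronic, in the gas phase; reaction energies are differences between the reactant and the product, each at its lowest located minimum. The reaction energy of this step is -46.3 kcal/mol at B3LYP-D3(BJ)/def2-SVP, -53.5 kcal/mol at ωB97M-V/def2-TZVP: the reaction energy shifts by -7.2 kcal/mol. In this class, with 145 steps counted, the same change of level shifts the reaction energy by -8.9 kcal/mol in the median, by -9.8 kcal/mol to -7.4 kcal/mol in eight of ten; this step is among those counted and lies over that span. For a further step of this class, the estimate of the reaction energy at ωB97M-V/def2-TZVP is the value at B3LYP-D3(BJ)/def2-SVP less 8.9 kcal/mol, usually to within 1.5 kcal/mol, that span's farthest reach from its median; that margin is on the change of level alone. For this step the rule yields -46.3 kcal/mol less 8.9 kcal/mol, that is -55.2 kcal/mol; the value computed at ωB97M-V/def2-TZVP is -53.5 kcal/mol; the difference, 1.7 kcal/mol, is outside the margin; without the median shift the two values lie 7.2 kcal/mol apart.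

How often such an estimate holds was counted on some computed cases of the class; for further cases it may hold less often.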